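`C1CC([S@:8](=[O:5])[S:4][CH:6]2CCCC2)C1`

In the reactant a cyclobutyl ring sits on the sulfinyl sulfur S8, which also bears the oxygen O5 and is bonded to a second sulfur, S4. S4 carries a cyclopentyl ring through C6, and C6 holds the hydrogen H6, the atom that has to travel. The step is drawn as `C1CC([S@:8](=[O:5])[S:4][CH:6]2CCCC2)C1>>C1CC([S:8][OH:5])C1.C1CC[C:6](=[S:4])C1`. As drawn, from left to right, this step is a syn elimination of a thiosulfinate over five centres, giving a thiocarbonyl compound and a sulfenic acid. H6-O5 forms, H6-C6 breaks and S4-S8 breaks. C6-S4 rises to a double bond, and S8-O5 drops to a single bond. The cyclobutyl ring leaves with S8, O5 and H6 in the sulfenic acid `OSC1CCC1`, and the cyclopentane ring stays on C6, now joined to S4 in the thiocarbonyl compound `S=C1CCCC1`. At the saddle point the reacting atoms form a ring of five atoms. The saddle point and the minima on both sides were optimised at B3LYP-D3(BJ)/def2-SVP in the gas phase, and each other level is a single point on those geometries. How high is the barrier at each level? What reaction energy does each level give? How far does each barrier lie from the one at the geometry's own level?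

Unless the sentence names something else, read every energy as electronic energy at B3LYP-D3(BJ)/def2-SVP in the gas phase and every barrier as measured from the reactant at its lowest located minimum. The geometry's own level gives a 16.8 kcal/mol barrier at B3LYP-D3(BJ)/def2-SVP in the gas phase, in electronic energy, above the reactant at its lowest located minimum. With the dispersion term removed, the calculation comes to a 16.1 kcal/mol barrier at B3LYP/def2-SVP//B3LYP-D3(BJ)/def2-SVP in the gas phase, in electronic energy, above the reactant at its lowest located minimum. A change of basis set brings a 20.1 kcal/mol barrier at B3LYP-D3(BJ)/6-31G(d)//B3LYP-D3(BJ)/def2-SVP in the gas phase, in electronic energy, above the reactant at its lowest located minimum. A change of functional, with the basis set of the geometry's own level kept, brings a 17.3 kcal/mol barrier at PBE0-D3(BJ)/def2-SVP//B3LYP-D3(BJ)/def2-SVP in the gas phase, in electronic energy, above the reactant at its lowest located minimum. A second such change brings a 19.5 kcal/mol barrier at ωB97X-D/def2-SVP//B3LYP-D3(BJ)/def2-SVP in the gas phase, in electronic energy, above the reactant at its lowest located minimum. The last of the single points, which differs in functional and basis set alike, comes to a 26.8 kcal/mol barrier at M06-2X/def2-TZVP//B3LYP-D3(BJ)/def2-SVP in the gas phase, in electronic energy, above the reactant at its lowest located minimum.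

Now the reaction energies, in the same order of levels. The series opens with an 11.8 kcal/mol reaction energy at B3LYP-D3(BJ)/def2-SVP in the gas phase, in electronic energy, between the separate, relaxed molecules of the two sides, and next comes a 2.9 kcal/mol reaction energy at B3LYP/def2-SVP//B3LYP-D3(BJ)/def2-SVP in the gas phase, in electronic energy, between the separate, relaxed molecules of the two sides. Then come a 12.5 kcal/mol reaction energy at B3LYP-D3(BJ)/6-31G(d)//B3LYP-D3(BJ)/def2-SVP in the gas phase, in electronic energy, between the separate, relaxed molecules of the two sides and a 14.2 kcal/mol reaction energy at PBE0-D3(BJ)/def2-SVP//B3LYP-D3(BJ)/def2-SVP in the gas phase, in electronic energy, between the separate, relaxed molecules of the two sides. The series closes with an 8.0 kcal/mol reaction energy at ωB97X-D/def2-SVP//B3LYP-D3(BJ)/def2-SVP in the gas phase, in electronic energy, between the separate, relaxed molecules of the two sides and a 14.9 kcal/mol reaction energy at M06-2X/def2-TZVP//B3LYP-D3(BJ)/def2-SVP in the gas phase, in electronic energy, between the separate, relaxed molecules of the two sides.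

There remains the distance of each barrier from the reference, taken in the same order once more. The dispersion term comes first: at B3LYP-D3(BJ)/def2-SVP, in electronic energy, the D3(BJ) dispersion term moves the barrier, counted from the reactant at its lowest located minimum, by 0.7 kcal/mol: the two values count as about the same. For the change of basis set, with B3LYP-D3(BJ)/def2-SVP as the reference, B3LYP-D3(BJ)/6-31G(d)//B3LYP-D3(BJ)/def2-SVP gives a barrier, counted from the reactant at its lowest located minimum, that is 3.3 kcal/mol higher, in electronic energy in the gas phase. For the first change of functional, with B3LYP-D3(BJ)/def2-SVP as the reference, PBE0-D3(BJ)/def2-SVP//B3LYP-D3(BJ)/def2-SVP moves the barrier, counted from the reactant at its lowest located minimum, by no more than 0.5 kcal/mol, in electronic energy in the gas phase: the two values count as about the same. For the second change of functional, with B3LYP-D3(BJ)/def2-SVP as the reference, ωB97X-D/def2-SVP//B3LYP-D3(BJ)/def2-SVP gives a barrier, counted from the reactant at its lowest located minimum, that is 2.7 kcal/mol higher, in electronic energy in the gas phase. For the level that differs in functional and basis set alike, with B3LYP-D3(BJ)/def2-SVP as the reference, M06-2X/def2-TZVP//B3LYP-D3(BJ)/def2-SVP gives a barrier, counted from the reactant at its lowest located minimum, that is 10.0 kcal/mol higher, in electronic energy in the gas phase.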